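Two molecules carry the reacting atoms in `CC(C)(C)C[C@H](NC(OC(C)(C)C)=O)/[CH:10]=[N:8]/c1ccc(F)cc1.[OH:3][C:5](=O)[C@@H]1CCC[N:6]1/[CH:1]=[CH:9]\C>>C1C/[N+:6]([C@@H](C1)[C:5](=O)[O-:3])=[CH:1]\[C@H:9](C)[C@H:10]([C@@H](NC(=O)OC(C)(C)C)CC(C)(C)C)[NH:8]c1ccc(cc1)F`. In the substrate, C10 is double-bonded to N8 and carries one hydrogen. N8 bears a fluorophenyl ring, and the carbon beside C10 bears a carbamate nitrogen and a neopentyl chain. In the propanal proline enamine, C9 bears a methyl group and is double-bonded to C1, and C1 is joined to the ring nitrogen N6. The ring carbon next to N6 bears a carboxylic acid, with C5 as its carbon and H3 on O3. Between the two sides C10-C9 forms, N8-H3 forms and H3-O3 breaks; C1-C9 becomes single, N6-C1 becomes double and C10-N8 becomes a single bond. The product carries a positive charge on N6 and a negative charge on O3. What happens here is an addition of a proline enamine to an imine.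

The forecaster expected this imine to be only moderately electrophilic. It reasoned that the groups beside C10 would hinder approach, and that the methyl on C9 would add to this. The forecaster reasoned that in the gas phase the two partners would gain a lot from the contact of the acid proton with the imine nitrogen and from dispersion. The forecaster judged that this gain would nearly cancel the intrinsic climb. The forecaster expected the transition state to lie slightly above the separate molecules. The forecaster reasoned that a new carbon-carbon sigma bond in place of a carbon-nitrogen pi bond and the enamine pi system would be favourable. It thought the charged product would be costly in the gas phase. It expected help from the nearness of the two charges and from a contact of the new amine hydrogen with the carboxylate. The forecaster expected a moderately downhill step overall.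

Barriers count from the isolated molecules, as gas-phase electronic energy, except where stated. A neural network potential named OrbMol v2 produced structures and energies. The calculation gives a 2.2 kcal/mol barrier above the separate molecules, in electronic energy. The blind guess of 3.0 kcal/mol for the barrier in electronic energy above the separate molecules turned out 0.8 kcal/mol too high. The path was followed from one starting conformer.

The treatment of low modes after Grimme gives each vibration an entropy between that of a harmonic oscillator and that of a free rotor, closer to the rotor the softer the vibration, while zero-point energy and enthalpy stay harmonic. The free-energy count comes out as a 20.8 kcal/mol barrier above the separated molecules, in free energy (low modes after Grimme, at 298 K and 1 atm). The barrier measured from the separated molecules climbs by 18.6 kcal/mol once free energy takes the place of electronic energy.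

The electronic energy also allows a second count, which yields a 15.6 kcal/mol barrier above the complex of both partners, in electronic energy. Counting from the partners' complex instead of the separate molecules adds 13.4 kcal/mol to the electronic barrier. Its free-energy counterpart is an 18.5 kcal/mol barrier above the two partners' complex, in free energy.

The step has a reaction energy of -18.7 kcal/mol between the isolated, relaxed molecules of both sides, in electronic energy. The blind forecast of -15.0 kcal/mol for the reaction energy in electronic energy between the separate, relaxed molecules of both sides proved 3.7 kcal/mol too high. The same step shows a reaction energy of -5.3 kcal/mol between the minima at either end (counted from the reactants' complex, not from the separated molecules), in electronic energy. The potential was fitted to ωB97M-V with def2-TZVPD. One shift fitted to DFT on like steps lowered the energy of the saddle point by three tenths of a kcal/mol. Zero-point energy is left out of the electronic energies, while a hydrogen moves in this step.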